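At the reactant end of the path stand two separate molecules, `[CH2:9]=[N+:5]=[N-:2]` and `CC(=O)O[C:4]1=[CH:6]CCC1`. The first is a chain of three heavy atoms: the methylene carbon C9, the central nitrogen N5 with a formal positive charge, and the terminal nitrogen N2 with a formal negative charge. The second is a five-membered carbocycle with one double bond, C6-C4. C4 bears the acetoxy group through its oxygen, and C6 bears a hydrogen.

The product `CC(=O)O[C@:4]12CCC[C@H:6]1[CH2:9][N:5]=[N:2]2` shows what has to happen. C9-C6 forms and N2-C4 forms, so a second ring is fused onto the carbocycle along the C6-C4 edge. C6-C4 drops to a single bond, and C9-N5 drops to a single bond as well. The double bond of the new ring is drawn between N5 and N2. At the transition state the reacting atoms C9, N5, N2, C4 and C6 form a ring of five atoms.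

Three questions are open. How does the path run between the two ends? Where on it does the transition state lie? How high is the barrier?

Two conventions come in once: by bond order is meant the Wiberg bond order in the IAO basis, by charge the IAO charge; and energies are given in electronic energy at B3LYP-D3(BJ)/def2-SVP in the gas phase, unless something else is named, and a barrier is counted from the complex of the two partners.

The place to begin is the start of the stretch, with a look at the two contacts that are to become bonds. In the calculation, 1% into the stretch of the path in which the bonds change, the electronic energy at B3LYP-D3(BJ)/def2-SVP in the gas phase stands at 9.0 kcal/mol above the complex of the two partners; C9-C6 is 2.62 Å long (bond order 0.06), N2-C4 is 2.64 Å long (0.05).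

On the course of the path as a whole, the path runs in one stage. The next thing to locate is the top of the profile, and here the transition state lies at 33% of the stretch of the path in which the bonds change. On its character, judged by how far the bond changes have come, the transition state is early.

The two new bonds join unlike pairs of atoms: one links two carbons, the other a nitrogen and the carbon that carries the acetoxy group. How far along does each of them reach the midpoint of its change? The computed bond orders show that C9-C6 reaches half of its change at 42% of the stretch of the path in which the bonds change, while N2-C4 reaches half of its change at 52% of that stretch.

Beyond the top, the same two contacts are worth a further look, now on the product side of the stretch. There, 75% into the stretch of the path in which the bonds change, the electronic energy at B3LYP-D3(BJ)/def2-SVP in the gas phase stands at 9.5 kcal/mol below the complex of the two partners; C9-C6 is 1.69 Å long (bond order 0.90), N2-C4 is 1.97 Å long (0.67).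

What remains is the height of the top itself. The path's own level gives a barrier in electronic energy above the complex of the two partners at B3LYP-D3(BJ)/def2-SVP in the gas phase that comes to 18.1 kcal/mol. A single-point energy on the same geometries yields a barrier in electronic energy above the complex of the two partners at ωB97M-V/def2-TZVP//B3LYP-D3(BJ)/def2-SVP in the gas phase that comes to 20.2 kcal/mol.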